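In `C/[N+:7]([CH2-:2])=[CH:1]\C#N.COC(=O)[CH:6]=[CH2:3]>>COC(=O)[C@@H:6]1[C@H:1](C#N)[N:7](C)[CH2:2][CH2:3]1`, a cyano group sits on C1 and a methyl group on N7 of the left-hand molecule, and the right-hand molecule carries a methyl ester group on C6. As drawn, from left to right, this step is a 1,3-dipolar cycloaddition of an azomethine ylide to an alkene.

The ylide is built around the three atoms C1, N7 and C2. C1 bears one hydrogen and the cyano group. N7 bears the methyl group, carries the formal positive charge and is doubly bonded to C1. C2 is a methylene end attached to N7, and it carries the formal negative charge. The alkene is methyl acrylate: its carbon-carbon double bond runs between C6, which bears one hydrogen and the ester group, and C3, an unsubstituted methylene end. The carbonyl carbon of the ester is attached directly to C6, and the nitrile carbon directly to C1, so each of these two groups stands on a reacting atom of its molecule.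

Two bonds form in this step. C1-C6 joins the cyano-bearing carbon of the ylide to the ester-bearing carbon of the alkene, and C2-C3 joins the two methylene ends. C6-C3 and C1-N7 each drop to a single bond. The product holds a new five-membered ring of C1, C6, C3, C2 and N7. C1 and C6 are now neighbouring ring carbons, each with its own group and one hydrogen, and both are drawn as stereocentres of defined configuration. N7 is a neutral ring nitrogen that keeps its methyl group, and the formal charges of the ylide are gone.

The geometries come from B3LYP-D3(BJ)/def2-SVP; the barriers, electronic energies in the gas phase, count from the complex of the two partners. From the separated molecules this step's barrier at M06-2X/def2-TZVP reads -5.7 kcal/mol: the minus sign means that the saddle point lies below them; they first bind to a complex 9.3 kcal/mol below them, and from that complex the barriers here are counted. At M06-2X/def2-TZVP this step's barrier is 3.6 kcal/mol, at ωB97M-V/def2-TZVP 3.5 kcal/mol: a move by -0.1 kcal/mol. Of its class 308 steps are computed alike: for them that move has a median of -0.3 kcal/mol, and eight of ten lie between -0.6 kcal/mol and +0.2 kcal/mol: this step lies inside that span. A small median move, -0.3 kcal/mol: what counts on a next step of this class computed alike is the allowance, 0.5 kcal/mol around the barrier at M06-2X/def2-TZVP with the median added: it held in eight of ten or more of these steps. For this step too the sum came within the allowance: 3.3 kcal/mol, 0.2 kcal/mol from its barrier at ωB97M-V/def2-TZVP; taken as it is, the barrier at M06-2X/def2-TZVP misses that at ωB97M-V/def2-TZVP by 0.1 kcal/mol; this step is one of the 308 steps counted.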